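Which groups sit at the reacting atoms of `Cl[C:2]1=[CH:4][CH:8]=[CH:7]C1.O=C1C=CC(=O)[CH:3]=[C:5]1Br>>O=C1C=CC(=O)[C@H:3]2[C@H:7]3C[C@:2](Cl)([CH:4]=[CH:8]3)[C@@:5]12Br`? In the five-membered ring, C2 carries a chlorine atom and C7 a hydrogen. In the six-membered ring, C5 carries a bromine atom and C3 a hydrogen, and each of these two carbons stands next to a carbonyl group.

As drawn, from left to right, this step is a Diels-Alder reaction.

Which bonds change? C2-C5 forms and C7-C3 forms. C5-C3 drops to a single bond, as do C2-C4 and C8-C7, while C4-C8 rises to a double bond. The transition state is exo.

What should the structures alone lead one to think? The forecaster reasoned that the five-membered ring locks the diene in its reactive shape and that the two carbonyl groups activate the C5-C3 bond. Both should keep the barrier down. The chlorine on C2 and the two halogens meeting at the new C2-C5 bond should push it upward. The forecaster reasoned that trading two pi bonds for two sigma bonds should release energy. It thought that the bicyclic framework and the lost conjugation with the carbonyl groups should cost part of that gain.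

How high is the saddle point? The setting, unless another is named: electronic energy, ωB97M-V/def2-TZVP//B3LYP-D3(BJ)/def2-SVP, the gas phase, with a barrier measured from the separated molecules. The calculation places it at a 13.6 kcal/mol barrier at ωB97M-V/def2-TZVP//B3LYP-D3(BJ)/def2-SVP in the gas phase, in electronic energy, above the separated molecules. Concerning the height of this climb, the blind forecast of 16.5 kcal/mol for the barrier in electronic energy above the separated molecules at ωB97M-V/def2-TZVP//B3LYP-D3(BJ)/def2-SVP in the gas phase turned out 2.9 kcal/mol too high.

Does that figure stay put when the kind of energy changes? First comes a 15.1 kcal/mol barrier at ωB97M-V/def2-TZVP//B3LYP-D3(BJ)/def2-SVP in the gas phase, in electronic energy with zero-point energy, above the separated molecules. Next comes a 14.6 kcal/mol barrier at ωB97M-V/def2-TZVP//B3LYP-D3(BJ)/def2-SVP in the gas phase, in enthalpy, above the separated molecules. The free energy of activation is the difference in Gibbs free energy between the saddle point and the separated reactants. Here the calculation arrives at a 29.1 kcal/mol barrier at ωB97M-V/def2-TZVP//B3LYP-D3(BJ)/def2-SVP in the gas phase, in free energy (harmonic, 1 atm), above the separated molecules. With the low modes treated after Grimme, the figure is a 29.6 kcal/mol barrier at ωB97M-V/def2-TZVP//B3LYP-D3(BJ)/def2-SVP in the gas phase, in free energy (low modes after Grimme, 1 atm), above the separated molecules. The other standard state brings a 27.2 kcal/mol barrier at ωB97M-V/def2-TZVP//B3LYP-D3(BJ)/def2-SVP in the gas phase, in free energy (harmonic, 1 M), above the separated molecules and a 27.7 kcal/mol barrier at ωB97M-V/def2-TZVP//B3LYP-D3(BJ)/def2-SVP in the gas phase, in free energy (low modes after Grimme, 1 M), above the separated molecules.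

What do other levels make of the same geometries? Side by side, the barrier in electronic energy above the separated molecules in the gas phase, always with the saddle point and the minima on both sides as optimised at B3LYP-D3(BJ)/def2-SVP, comes to 6.7 kcal/mol at B3LYP-D3(BJ)/def2-SVP, 3.9 kcal/mol at PBE0-D3(BJ)/def2-SVP, 11.7 kcal/mol at ωB97X-D/def2-SVP, 16.1 kcal/mol at ωB97X-D/def2-TZVP and 13.6 kcal/mol at ωB97M-V/def2-TZVP. Against the geometry's own level, going from B3LYP-D3(BJ)/def2-SVP to ωB97X-D/def2-TZVP//B3LYP-D3(BJ)/def2-SVP, in electronic energy in the gas phase, raises the barrier, counted from the separated molecules, by 9.4 kcal/mol.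

What does a continuum medium do? For acetonitrile, the barrier, counted from the separated molecules, falls by 1.6 kcal/mol on the way from the gas phase into a conductor-like polarizable continuum model of acetonitrile, at B3LYP-D3(BJ)/def2-SVP, in electronic energy. For toluene, the barrier, counted from the separated molecules, rises by 1.5 kcal/mol on the way from the gas phase into the SMD (solvation model based on density) continuum model of toluene, at B3LYP-D3(BJ)/def2-SVP, in electronic energy.

Where does the step lead? The path closes with a -16.5 kcal/mol reaction energy at ωB97M-V/def2-TZVP//B3LYP-D3(BJ)/def2-SVP in the gas phase, in electronic energy, between the minima at the two ends of the path. The separate molecules show a -24.0 kcal/mol reaction energy at ωB97M-V/def2-TZVP//B3LYP-D3(BJ)/def2-SVP in the gas phase, in electronic energy, between the separate, relaxed molecules of the two sides. The blind forecast of -24.0 kcal/mol for the reaction energy in electronic energy between the separate, relaxed molecules of the two sides at ωB97M-V/def2-TZVP//B3LYP-D3(BJ)/def2-SVP in the gas phase turned out exactly right, which counts as a hit.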